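What sits on the reacting atoms? In `C[C:7](=[CH2:8])[C:5](C)=[O:6]` the carbonyl carbon C5 carries a methyl group and is doubly bonded to O6; its neighbour C7 carries a second methyl group and the methylene end C8. The partner `C1[CH:3]=[CH:1]1` is a ring of three carbons in which C3 and C1 share the double bond.

Which bonds must change to reach `C[C:7]1=[C:5](C)[O:6][C@@H:1]2C[C@@H:3]2[CH2:8]1`? C8-C3 forms and O6-C1 forms. C8-C7 drops to a single bond, C5-O6 drops to a single bond, C3-C1 drops to a single bond, and C7-C5 rises to a double bond. At the transition state the reacting atoms form a ring of six, in the endo shape.

How high would the climb be, judged from the structures alone? The forecaster reasoned that the small ring's double bond is already bent toward the tetrahedral form (a mistake, as its two carbons are angle-strained but planar) and would rehybridise cheaply. It thought that the two methyl groups would work mildly against the approach. The barrier was therefore expected to lie under that of an ordinary alkene with the same enone.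

How much energy should be set free? The forecaster argued that trading two pi bonds for two sigma bonds would pay only moderately when one of them runs to oxygen. It expected the saturation of the small ring's double bond to add a comparable release.

Before any energy, the convention: the level is ωB97M-V/def2-TZVP//B3LYP-D3(BJ)/def2-SVP in the gas phase and the energies are given in electronic energy, unless something else is named; a barrier is counted from the separated molecules. For the climb to the saddle point the calculation gives a 14.9 kcal/mol barrier in electronic energy above the separated molecules at ωB97M-V/def2-TZVP//B3LYP-D3(BJ)/def2-SVP in the gas phase. The blind forecast of 17.0 kcal/mol for the barrier in electronic energy above the separated molecules at ωB97M-V/def2-TZVP//B3LYP-D3(BJ)/def2-SVP in the gas phase lies 2.1 kcal/mol over the calculated value.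

Across the whole step the calculation finds a -51.2 kcal/mol reaction energy in electronic energy between the separate, relaxed molecules of the two sides at ωB97M-V/def2-TZVP//B3LYP-D3(BJ)/def2-SVP in the gas phase. On this second quantity, the blind forecast of -40.0 kcal/mol for the reaction energy in electronic energy between the separate, relaxed molecules of the two sides at ωB97M-V/def2-TZVP//B3LYP-D3(BJ)/def2-SVP in the gas phase lies 11.2 kcal/mol over the calculated value.

From where else can the climb be counted? The two partners form a complex, and from there the same saddle point stands as a 16.4 kcal/mol barrier in electronic energy above the complex of the two partners at ωB97M-V/def2-TZVP//B3LYP-D3(BJ)/def2-SVP in the gas phase. At the geometry's own level, counted from the complex of the two partners the barrier in electronic energy at B3LYP-D3(BJ)/def2-SVP in the gas phase is 3.2 kcal/mol higher than counted from the separated molecules. One caution: in a basis of this size each partner borrows the other's basis functions once the two are close, which lowers the complex and the transition state by a few kcal/mol against the separated molecules (basis-set superposition).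

What do other levels make of the same geometries? With the saddle point and the minima on both sides kept as optimised at B3LYP-D3(BJ)/def2-SVP, the barrier in electronic energy above the separated molecules in the gas phase comes to 8.1 kcal/mol at B3LYP-D3(BJ)/def2-SVP, 15.0 kcal/mol at M06-2X/def2-TZVP, 6.2 kcal/mol at PBE0-D3(BJ)/def2-SVP, 14.8 kcal/mol at ωB97X-D/6-311+G(d,p) and 14.9 kcal/mol at ωB97M-V/def2-TZVP.

What does a surrounding medium do? For acetonitrile, going from the gas phase to the SMD (solvation model based on density) continuum model of acetonitrile at B3LYP-D3(BJ)/def2-SVP, in electronic energy, raises the barrier, counted from the separated molecules, by 1.7 kcal/mol. For toluene, going from the gas phase to the SMD (solvation model based on density) continuum model of toluene at B3LYP-D3(BJ)/def2-SVP, in electronic energy, raises the barrier, counted from the separated molecules, by 1.6 kcal/mol.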